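`FC(F)(F)c1cccc(-c2cc[n:7][c:2]([N:8]=[N+:5]=[N-:4])c2)c1`

Question: what is the barrier of this ring closure, from which starting point is it counted, and where does the step lead?

On the pyridine ring of the reactant, C2 stands next to the ring nitrogen N7 and carries the azide group, whose chain runs from N8 through N5 to the terminal N4. A phenyl ring bearing a trifluoromethyl group sits on the ring carbon opposite N7. The step as drawn is `FC(F)(F)c1cccc(-c2cc[n:7][c:2]([N:8]=[N+:5]=[N-:4])c2)c1>>FC(F)(F)c1cccc(-c2cc[n:7]3[n:4][n:5][n:8][c:2]3c2)c1`. The step drawn here, read from left to right, is an azide-tetrazole ring closure. The new bond N7-N4 forms, and the open chain of the reactant becomes a tetrazole ring fused to the pyridine.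

From the structures one would expect the azide to bend so that N4 could reach bonding distance of N7, and that bending should cost energy. The forecaster reasoned that no bond had to break and that the tether through C2 and N8 preorganized the two ends. The forecaster concluded that the barrier should be moderate. For the reaction energy, the forecaster argued that the new sigma bond and the second ring should favour the closed form. It reasoned that a perturbed pyridine ring would work the other way. It argued that the aryl group would drain electron density from N7 and make that nitrogen a poorer donor. The forecaster concluded that the closure should be mildly exothermic.

Now to the calculation and the height of the climb. What follows is electronic energy at ωB97M-V/def2-TZVP on geometries from B3LYP-D3(BJ)/def2-SVP in the gas phase wherever nothing else is named, with each barrier counted from the reactant at its lowest located minimum. The calculation gives a barrier of 20.2 kcal/mol in electronic energy above the reactant at its lowest located minimum at ωB97M-V/def2-TZVP//B3LYP-D3(BJ)/def2-SVP in the gas phase. The blind forecast of 23.0 kcal/mol for the barrier in electronic energy above the reactant at its lowest located minimum at ωB97M-V/def2-TZVP//B3LYP-D3(BJ)/def2-SVP in the gas phase was 2.8 kcal/mol too high.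

The starting point of the count comes next. The reactant here is one molecule, and the end of the path offers a zero of its own. Counted from there, the path shows a barrier of 20.2 kcal/mol in electronic energy above the minimum at the reactant end of the path at ωB97M-V/def2-TZVP//B3LYP-D3(BJ)/def2-SVP in the gas phase.

Next comes the level of theory, with the geometries left as they are. On the geometries optimised at B3LYP-D3(BJ)/def2-SVP, the saddle point's and those of the minima on both sides, the barrier in electronic energy above the reactant at its lowest located minimum in the gas phase comes to 20.7 kcal/mol at B3LYP-D3(BJ)/def2-SVP, 22.7 kcal/mol at M06-2X/6-311+G(d,p), 21.3 kcal/mol at M06-2X/6-31G(d), 23.7 kcal/mol at M06-2X/def2-TZVP and 20.2 kcal/mol at ωB97M-V/def2-TZVP. Each shift is taken against the level of the geometries. One by one, set against B3LYP-D3(BJ)/def2-SVP, M06-2X/6-31G(d)//B3LYP-D3(BJ)/def2-SVP moves the barrier, counted from the reactant at its lowest located minimum, by 0.6 kcal/mol, which counts as about the same, both in electronic energy in the gas phase. Next, set against B3LYP-D3(BJ)/def2-SVP, M06-2X/6-311+G(d,p)//B3LYP-D3(BJ)/def2-SVP raises the barrier, counted from the reactant at its lowest located minimum, by 2.0 kcal/mol, both in electronic energy in the gas phase. Then, set against B3LYP-D3(BJ)/def2-SVP, M06-2X/def2-TZVP//B3LYP-D3(BJ)/def2-SVP raises the barrier, counted from the reactant at its lowest located minimum, by 3.0 kcal/mol, both in electronic energy in the gas phase.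

The last question is where the step leads, with the closed form at its end. The geometry level reports a reaction energy of 1.6 kcal/mol in electronic energy between the minima at the two ends of the path at B3LYP-D3(BJ)/def2-SVP in the gas phase. The path closes with a reaction energy of -3.9 kcal/mol in electronic energy between the minima at the two ends of the path at ωB97M-V/def2-TZVP//B3LYP-D3(BJ)/def2-SVP in the gas phase. The step shows a reaction energy of -3.9 kcal/mol in electronic energy between the separate, relaxed molecules of the two sides at ωB97M-V/def2-TZVP//B3LYP-D3(BJ)/def2-SVP in the gas phase. The blind forecast of -3.0 kcal/mol for the reaction energy in electronic energy between the separate, relaxed molecules of the two sides at ωB97M-V/def2-TZVP//B3LYP-D3(BJ)/def2-SVP in the gas phase was 0.9 kcal/mol too high, which counts as a hit.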